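Given the reaction `C[OH:3].C=[C:1](N)[C:6](=C)C>>C=[C:1](N)[O:3]C.C=[CH:6]C`, the forecaster pictured a four-centre exchange. Partner A is `C[OH:3]`, which bears H3 and O3, and partner B is `C=[C:6](C)[C:1](=C)N`, which bears C1 and C6. In the drawn structures, C1 carries the amino group and C6 carries the methyl group, and each of these two carbons also carries a methylene end. O3-H3 breaks and C1-C6 breaks, while O3-C1 forms and H3-C6 forms.

How costly should such an exchange be? The forecaster reasoned that a ring of O3, H3, C6 and C1 would be expensive, because the hydrogen would have to move between carbon and oxygen at a sharp angle. It expected the amino group on C1 to ease the attachment of oxygen there. The forecaster judged that the lost conjugation of the diene and the cleavage of a strong carbon-carbon bond would weigh against that help. It concluded that the barrier would lie in the range of four-centre insertions into carbon-carbon bonds.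

What should the transition state look like? The forecaster thought that the new oxygen-carbon bond would still be long there. It expected O3-H3 to be stretched as the hydrogen moved toward C6. The forecaster reasoned that bond breaking and bond making would be roughly synchronous in a reaction close to thermoneutral, and that the transition state would be central.

How high is the climb in the calculation? The level is M06-2X/def2-TZVP//B3LYP-D3(BJ)/def2-SVP in the gas phase and the energies are given in electronic energy, unless something else is named; a barrier is counted from the separated molecules. For the overall change the calculation gives a 2.8 kcal/mol reaction energy in electronic energy between the separate, relaxed molecules of the two sides at M06-2X/def2-TZVP//B3LYP-D3(BJ)/def2-SVP in the gas phase. A first figure for the climb is a barrier of 84.1 kcal/mol in electronic energy above the separated molecules at B3LYP-D3(BJ)/def2-SVP in the gas phase. The climb itself comes out as a barrier of 95.5 kcal/mol in electronic energy above the separated molecules at M06-2X/def2-TZVP//B3LYP-D3(BJ)/def2-SVP in the gas phase. The blind forecast of 64.0 kcal/mol for the barrier in electronic energy above the separated molecules at M06-2X/def2-TZVP//B3LYP-D3(BJ)/def2-SVP in the gas phase came out 31.5 kcal/mol too low.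

How much must each partner deform on the way up? The electronic distortion energy of partner B at B3LYP-D3(BJ)/def2-SVP in the gas phase, 75.4 kcal/mol, is larger than that of partner A, 15.4 kcal/mol. The two distorted partners then meet with an electronic interaction energy of -6.6 kcal/mol between the two distorted partners at the transition state at B3LYP-D3(BJ)/def2-SVP in the gas phase. Which pair of frontier orbitals faces the narrower gap? The gap from the HOMO of partner B to the LUMO of partner A at B3LYP-D3(BJ)/def2-SVP, 7.1 eV, is larger than the gap from the HOMO of partner A to the LUMO of partner B at B3LYP-D3(BJ)/def2-SVP, 6.7 eV.

Where do the atoms of the ring stand at the saddle point? The optimised structure has an O3-C1 distance of 1.89 Å at the transition state. The forecast of 1.95 Å for O3-C1 came out 0.06 Å too long, which counts as a hit. Between oxygen and the migrating hydrogen, the path runs from an O3-H3 distance of 0.97 Å at the reactant end of the path to an O3-H3 distance of 1.15 Å at the transition state. The forecast of 1.25 Å for O3-H3 came out 0.10 Å too long, which counts as a hit. The remaining two bonds of the ring stand at a C1-C6 distance of 2.09 Å and an H3-C6 distance of 1.44 Å.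

What moves as the system crosses the saddle point? The structure has a single imaginary frequency of 1420i cm-1, and the path runs in one stage. H3-C6 makes up 56% of the stretching of the four forming and breaking bonds in the imaginary mode, and O3-H3 makes up 43% of the stretching of the four forming and breaking bonds in the imaginary mode.

One question remains, the look of the transition state. The bond orders are of Wiberg's kind, in the IAO basis and the charges are IAO charges, at B3LYP-D3(BJ)/def2-SVP. The atom C6 carries 0.03 e on C6 at the reactant end of the path and then -0.17 e on C6 at the transition state. The atom C1 carries 0.12 e on C1 at the reactant end of the path and then 0.25 e on C1 at the transition state. For the bonds to oxygen, O3-C1 has covered 41% of the way to its product bond order, and O3-H3 has covered 44% of the way to its product bond order. For the two bonds at carbon, H3-C6 has covered 36% of the way to its product bond order, and C1-C6 has covered 65% of the way to its product bond order. By this measure the exchange is less synchronous than forecast, with the breaking of C1-C6 running ahead of both forming bonds. On average the four forming and breaking bonds stand at 47% of their change in bond order. The blind forecast that the transition state would be central holds: this is a central transition state.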